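Which bonds have to be made and broken, label by label, in `CC(=O)OC[C@@:4]1(c2ccccc2)[CH2:6][C:2](=O)[O:7]1>>CC(=O)OC[C:4](c1ccccc1)=[O:7].O=[C:2]=[CH2:6]`? The step drawn here, read from left to right, is a [2+2] cycloreversion of a beta-lactone to a ketene and a carbonyl compound.

Start with the molecule on the left, and walk round its ring with me. C4 is joined to C6, C6 to C2, C2 to O7, and O7 back to C4: a ring of four atoms. What does each of these atoms carry? C2 is a carbonyl carbon, with its own oxygen outside the ring attached by a double bond. C6 is a methylene carbon with two hydrogens. O7 is the ring oxygen and has only its two ring bonds. C4 is a stereocentre with four different substituents: O7, C6, a phenyl ring and an acetoxymethyl group. That side chain contains a second ester group, and none of its atoms bears a label, so it stays as drawn on both sides of the arrow.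

Now, what changes? Two bonds break, C6-C4 and O7-C2, and they lie opposite each other in the ring. The other two ring bonds remain: C6-C2 rises to a double bond, and C4-O7 rises to a double bond. How many molecules come out? Two. One is a ketone, in which C4 has a double bond to O7 and still bears the phenyl ring and the acetoxymethyl group, and C4 is no longer a stereocentre. The other is ketene, in which C2 has double bonds to C6 and to its oxygen.

Counted from the reactant at its lowest located minimum: electronic energies, gas phase, geometries from B3LYP-D3(BJ)/def2-SVP throughout. At B3LYP-D3(BJ)/def2-SVP this step's barrier is 47.3 kcal/mol, at ωB97M-V/def2-TZVP 55.2 kcal/mol: a move by +7.9 kcal/mol. Among the 161 steps of its class computed alike the median move is +5.4 kcal/mol; between +3.5 kcal/mol and +7.9 kcal/mol lie eight of ten: this step lies at the upper edge of that span. Add the class's median to a barrier at B3LYP-D3(BJ)/def2-SVP: in eight of ten or more of these steps the sum lay within 2.5 kcal/mol of the barrier at ωB97M-V/def2-TZVP; on a next step of the class allow for as much. For this step too the sum came within the allowance: 52.7 kcal/mol, 2.5 kcal/mol from its barrier at ωB97M-V/def2-TZVP.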